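The bonds to make and break, named by their atom labels, are read from this reaction: `[CH:5]#[N+:6][O-:3].CN(C)C(=O)[C:2]#[N:7]>>CN(C)C(=O)[c:2]1[o:3][n:6][cH:5][n:7]1`. The step drawn here, read from left to right, is a 1,3-dipolar cycloaddition of a nitrile oxide to a nitrile.

Two bonds have to be made, C5-N7 and O3-C2. Each of them joins an end of the nitrile oxide to an end of the nitrile: C5 reaches N7, and O3 reaches C2. Nothing has to be broken outright as drawn, and the two triple bonds give up one bond each: C5-N6 drops to a double bond, and N7-C2 drops to a double bond as well. The link between N6 and O3 is drawn as a single bond on both sides of the arrow.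

Now the two molecules. The nitrile oxide, `[CH:5]#[N+:6][O-:3]`, is a chain of three heavy atoms. C5 carries one hydrogen and no other group, N6 in the middle carries a formal positive charge, and O3 at the far end carries a formal negative charge. The nitrile, `CN(C)C(=O)[C:2]#[N:7]`, has its triple bond between C2 and N7. N7 stands at the end of the molecule and bears nothing else, while C2 is joined to the carbonyl carbon of a dimethylamide group, whose nitrogen carries two methyl groups.

The product, `CN(C)C(=O)[c:2]1[o:3][n:6][cH:5][n:7]1`, holds a new ring of five atoms, running C2, O3, N6, C5, N7. The dimethylamide group stays on C2, the hydrogen stays on C5, and the formal charges on N6 and O3 are gone.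

Gas phase, electronic energies, barriers from the separated molecules; the geometries come from B3LYP-D3(BJ)/def2-SVP. Between M06-2X/def2-TZVP and ωB97M-V/def2-TZVP this step's barrier moves by -2.5 kcal/mol: from 16.7 kcal/mol to 14.2 kcal/mol. That move has a median of -2.9 kcal/mol in its class (56 steps computed alike) and runs from -3.3 kcal/mol to -2.1 kcal/mol in eight of ten: this step lies inside that span. A next step of this class computed alike: its barrier at M06-2X/def2-TZVP plus the class's median, give or take 0.8 kcal/mol, is what to expect at ωB97M-V/def2-TZVP: it held in eight of ten or more of these steps. This step's own sum, 13.8 kcal/mol, misses its barrier at ωB97M-V/def2-TZVP by 0.4 kcal/mol: within the allowance; with nothing added the two barriers lie 2.5 kcal/mol apart; this step is one of the 56 steps counted.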